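A: Start from the reactant as drawn, `Clc1ccccc1[C:4](=[CH2:9])/[CH:1]=[CH:2]\[CH3:3]`. C4 carries the chlorophenyl ring and the methylene carbon C9. C4 is also bonded to C1, C1 is doubly bonded to C2, and C2 holds the methyl carbon C3 with H3 on it.

B: And the product, `Clc1ccccc1/[C:4]([CH3:9])=[CH:1]/[CH:2]=[CH2:3]`?

A: There the former H3 sits on C9. H3-C3 breaks and H3-C9 forms. C3-C2 rises to a double bond, C2-C1 drops to a single bond, C1-C4 rises to a double bond, and C4-C9 drops to a single bond. The chlorophenyl ring stays on C4 on both sides.

B: So a methyl group at one end becomes a methylene end, and the methylene at the other end becomes a methyl group. At which level were the structures found?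

A: The saddle point and the minima on both sides were optimised at B3LYP-D3(BJ)/def2-SVP. The other levels are single points on those structures.

B: Then two things are open. How high is the barrier at each level? And how does the product compare in energy with the reactant?

A: A convention before any energy: what follows is electronic energy at B3LYP-D3(BJ)/def2-SVP in the gas phase wherever nothing else is named, with each barrier counted from the reactant at its lowest located minimum.

B: Good. The barriers, one level after another.

A: For this hydrogen shift, the barrier in electronic energy above the reactant at its lowest located minimum in the gas phase, always with the saddle point and the minima on both sides as optimised at B3LYP-D3(BJ)/def2-SVP, comes to 34.1 kcal/mol at B3LYP-D3(BJ)/def2-SVP, 36.6 kcal/mol at M06-2X/6-31G(d), 32.7 kcal/mol at PBE0-D3(BJ)/def2-TZVP and 36.1 kcal/mol at ωB97X-D/def2-SVP.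

B: Now the two sides of the reaction.

A: At the level of the geometry the calculation finds a reaction energy of -1.7 kcal/mol in electronic energy between the separate, relaxed molecules of the two sides at B3LYP-D3(BJ)/def2-SVP in the gas phase. Next stands a reaction energy of -1.6 kcal/mol in electronic energy between the separate, relaxed molecules of the two sides at M06-2X/6-31G(d)//B3LYP-D3(BJ)/def2-SVP in the gas phase. Then comes a reaction energy of -2.2 kcal/mol in electronic energy between the separate, relaxed molecules of the two sides at PBE0-D3(BJ)/def2-TZVP//B3LYP-D3(BJ)/def2-SVP in the gas phase. The fourth value is a reaction energy of -1.6 kcal/mol in electronic energy between the separate, relaxed molecules of the two sides at ωB97X-D/def2-SVP//B3LYP-D3(BJ)/def2-SVP in the gas phase.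

B: And the shifts of the barrier against the geometry's own level, in the same order?

A: In electronic energy in the gas phase, the change from B3LYP-D3(BJ)/def2-SVP to M06-2X/6-31G(d)//B3LYP-D3(BJ)/def2-SVP raises the barrier, counted from the reactant at its lowest located minimum, by 2.5 kcal/mol.

B: The next level?

A: In electronic energy in the gas phase, the change from B3LYP-D3(BJ)/def2-SVP to PBE0-D3(BJ)/def2-TZVP//B3LYP-D3(BJ)/def2-SVP lowers the barrier, counted from the reactant at its lowest located minimum, by 1.4 kcal/mol.

B: And the remaining one?

A: In electronic energy in the gas phase, the change from B3LYP-D3(BJ)/def2-SVP to ωB97X-D/def2-SVP//B3LYP-D3(BJ)/def2-SVP raises the barrier, counted from the reactant at its lowest located minimum, by 2.0 kcal/mol.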